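Let me start with what the two paths share. Both leave from the same molecule, `O[c:11]1[cH:12][cH:10][c:9]([O:3][CH2:7][CH:6]=[CH2:13])[cH:4][cH:2]1`, and both end at the same product, `O[C:11]1=[CH:12][C@H:10]([CH2:13][CH:6]=[CH2:7])[C:9](=[O:3])[CH:4]=[CH:2]1`.

I read the ring first. It carries a hydroxyl group on C11 and the oxygen O3 on C9, and these two carbons stand opposite each other. O3 holds a chain of three carbons: C7 is bound to O3, C6 comes next, and C13 is the alkene end. C10 is a ring carbon bonded to C9, and it carries a hydrogen.

Now the bonds. C10-C13 forms. O3-C7 breaks. C9-O3 rises to a double bond, and C7-C6 rises to a double bond as well. C6-C13 drops to a single bond, and C10-C9 drops to a single bond. Both paths make these changes. Outside the reacting ring, C10-C12 drops to a single bond and C12-C11 rises to a double bond. The hydroxyl group stays on C11.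

The fork is a matter of shape, then. The six atoms O3, C7, C6, C13, C10 and C9 form the ring of the transition state on each path. On one path that ring is a chair, on the other a boat. I have three open questions. How far has each bond come at each saddle point? How high is each barrier? Do the two paths end at different energies?

I fix my terms for the bonds here: the charges are IAO charges and the bond orders are of Wiberg's kind, in the IAO basis, at B3LYP-D3(BJ)/def2-SVP.

I take the chair. Its saddle point has 2.22 Å for C10-C13 and 2.14 Å for O3-C7 at the chair transition state. Which of the two bonds has moved further? O3-C7 is further along than C10-C13 at the chair transition state.

Now the boat. Its saddle point has 2.30 Å for C10-C13 and 2.23 Å for O3-C7 at the boat transition state. I ask the same question here. At the boat transition state, O3-C7 is further along than C10-C13.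

Where do these saddle points stand between reactant and product? The transition state is central in both paths.

Now the energies. Barriers are counted from the reactant at its lowest located minimum; unless something else is named they are given in electronic energy, in the gas phase, at ωB97M-V/def2-TZVP//B3LYP-D3(BJ)/def2-SVP.

With both saddle points in hand, I compare them. Going from the chair path to the boat path raises the barrier in electronic energy above the reactant at its lowest located minimum at ωB97M-V/def2-TZVP//B3LYP-D3(BJ)/def2-SVP in the gas phase by 5.1 kcal/mol, from 39.0 kcal/mol to 44.1 kcal/mol. On these barriers, the chair path is favoured over the boat path, of the paths computed. A second pair of barriers comes with the geometries: the barrier in electronic energy above the reactant at its lowest located minimum at B3LYP-D3(BJ)/def2-SVP in the gas phase on the chair path, 32.7 kcal/mol, is lower than that on the boat path, 36.4 kcal/mol.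

I turn to the product side. There, the reaction energy in electronic energy between the separate, relaxed molecules of the two sides at ωB97M-V/def2-TZVP//B3LYP-D3(BJ)/def2-SVP in the gas phase on the chair path, 8.0 kcal/mol, and that on the boat path, 8.1 kcal/mol, are about the same.

Next I set the saddle points against each other, bond by bond. For the bond that breaks, O3-C7 at the boat transition state, 2.23 Å, is longer than that bond at the chair transition state, 2.14 Å. For the new bond, C10-C13 at the chair transition state, 2.22 Å, is shorter than that bond at the boat transition state, 2.30 Å. I also check the four atoms at the ends of these two bonds: the two paths are about the same in the charge on C10, the charge on O3, the charge on C7 and the charge on C13, all at the transition state.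

And the C10-C13 distance at the transition state, does it go along with the barrier here?

In this pair the lower barrier in electronic energy above the reactant at its lowest located minimum at ωB97M-V/def2-TZVP//B3LYP-D3(BJ)/def2-SVP in the gas phase goes with the shorter C10-C13 distance at the transition state.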